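How high is the barrier of this step, when one saddle point seems to carry several different numbers?

Good question, and we start from the drawing: `N#CC[N:6]=[N+:9]=[N-:5].C[C:2](Oc1ccccc1)=[CH2:7]>>C[C@@:2]1(Oc2ccccc2)[N:5]=[N:9][N:6](CC#N)[CH2:7]1`. On the azide, N6 carries a cyanomethyl group, N9 stands in the middle and N5 is the bare end. On the alkene, C2 carries a methyl group and a phenoxy group, while C7 is a bare methylene end. As drawn, from left to right, this step is a 1,3-dipolar cycloaddition of an azide to an alkene. N6-C7 forms and N5-C2 forms in the same step, and the product holds a five-membered ring.

Before any number, ask what the structures alone would suggest. The forecaster reasoned that the cyanomethyl group should make the azide a better electron acceptor. It mistook C2 for the electron-rich end of the alkene, which in this enol ether is C7, and expected the pairing with C2 to lower the barrier somewhat. It thought that bending the linear azide would cost energy. The forecaster expected the methyl and phenoxy groups on C2 to add a further cost. For the reaction energy, the forecaster argued that trading two pi bonds for two new single bonds should release energy. It expected the lost stabilization of the azide and the new quaternary centre at C2 to hold that gain back.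

Now the numbers, and first the convention behind them. The level is ωB97M-V/def2-TZVP//B3LYP-D3(BJ)/def2-SVP in the gas phase, the energies are given in electronic energy and a barrier is counted from the separated molecules, unless something else is named. On that footing the calculation finds a 22.7 kcal/mol barrier above the separated molecules, in electronic energy at ωB97M-V/def2-TZVP//B3LYP-D3(BJ)/def2-SVP in the gas phase. The blind forecast of 20.0 kcal/mol for the barrier in electronic energy above the separated molecules at ωB97M-V/def2-TZVP//B3LYP-D3(BJ)/def2-SVP in the gas phase turned out 2.7 kcal/mol too low.

Remember that a barrier needs a starting point. The same saddle point stands at a 27.5 kcal/mol barrier above the complex of the two partners, in electronic energy at ωB97M-V/def2-TZVP//B3LYP-D3(BJ)/def2-SVP in the gas phase. The gap between these two zeros can also be given on the geometry's own footing. Counted from the complex of the two partners the barrier in electronic energy at B3LYP-D3(BJ)/def2-SVP in the gas phase is 6.7 kcal/mol higher than counted from the separated molecules. The depth of the complex is no sharp number here: in a double-zeta basis close partners borrow each other's basis functions, and that lowers both the complex and the transition state by a few kcal/mol against the separated molecules.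

Now hold the structures still and change only how their energies are evaluated. Level after level on the same structures (the saddle point and the minima on both sides, from B3LYP-D3(BJ)/def2-SVP), the barrier in electronic energy above the separated molecules in the gas phase reads 14.6 kcal/mol at B3LYP-D3(BJ)/def2-SVP, 19.5 kcal/mol at B3LYP-D3(BJ)/def2-TZVP, 19.7 kcal/mol at ωB97X-D/def2-SVP and 22.7 kcal/mol at ωB97M-V/def2-TZVP. One shift concerns the basis set: set against B3LYP-D3(BJ)/def2-SVP, B3LYP-D3(BJ)/def2-TZVP//B3LYP-D3(BJ)/def2-SVP raises the barrier, counted from the separated molecules, by 4.9 kcal/mol; both barriers are in electronic energy in the gas phase. Another concerns the functional: set against B3LYP-D3(BJ)/def2-SVP, ωB97X-D/def2-SVP//B3LYP-D3(BJ)/def2-SVP raises the barrier, counted from the separated molecules, by 5.1 kcal/mol; both barriers are in electronic energy in the gas phase.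

Last comes the medium. Going from the gas phase to a conductor-like polarizable continuum model of acetonitrile at B3LYP-D3(BJ)/def2-SVP, in electronic energy, raises the barrier, counted from the separated molecules, by 1.9 kcal/mol. Going from the gas phase to the SMD (solvation model based on density) continuum model of acetonitrile at B3LYP-D3(BJ)/def2-SVP, in electronic energy, moves the barrier, counted from the separated molecules, by 0.0 kcal/mol: the two values count as about the same. A second solvent comes next. Going from the gas phase to a conductor-like polarizable continuum model of toluene at B3LYP-D3(BJ)/def2-SVP, in electronic energy, raises the barrier, counted from the separated molecules, by 1.1 kcal/mol. Going from the gas phase to the SMD (solvation model based on density) continuum model of toluene at B3LYP-D3(BJ)/def2-SVP, in electronic energy, moves the barrier, counted from the separated molecules, by 0.7 kcal/mol: the two values count as about the same.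

Finally, where does the step lead? The path ends with a reaction energy that comes to -27.9 kcal/mol between the minima at the two ends of the path, in electronic energy at ωB97M-V/def2-TZVP//B3LYP-D3(BJ)/def2-SVP in the gas phase. The same two minima show a reaction energy that comes to -24.0 kcal/mol between the minima at the two ends of the path, in electronic energy at B3LYP-D3(BJ)/def2-SVP in the gas phase. The separate molecules show a reaction energy that comes to -32.7 kcal/mol between the separate, relaxed molecules of the two sides, in electronic energy at ωB97M-V/def2-TZVP//B3LYP-D3(BJ)/def2-SVP in the gas phase. The blind forecast of -25.0 kcal/mol for the reaction energy in electronic energy between the separate, relaxed molecules of the two sides at ωB97M-V/def2-TZVP//B3LYP-D3(BJ)/def2-SVP in the gas phase turned out 7.7 kcal/mol too high.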